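`O=[C:2]=[CH2:7].FC(F)[C:8]#[CH:1]`

Two bonds have to be made and none has to be broken outright: C7-C8 and C2-C1 in `O=[C:2]=[CH2:7].FC(F)[C:8]#[CH:1]>>O=[C:2]1[CH2:7][C:8](C(F)F)=[CH:1]1`. The step drawn here, read from left to right, is a [2+2] cycloaddition of a ketene with an alkyne to a cyclobutenone. On the left stands the ketene `[CH2:7]=[C:2]=O`, with a methylene end, C7, carrying two hydrogens and double-bonded to C2, and C2 in turn double-bonded to the oxygen. Its partner is the alkyne `[CH:1]#[C:8]C(F)F`, whose triple bond C1-C8 has one hydrogen on C1 and a difluoromethyl group on C8. On the right stands a single molecule, `O=[C:2]1[CH:1]=[C:8](C(F)F)[CH2:7]1`, built on a four-membered carbon ring. The new bond C7-C8 ties the methylene end of the ketene to the alkyne carbon bearing the difluoromethyl group. The new bond C2-C1 ties the carbonyl carbon to the alkyne carbon bearing the hydrogen. C7-C2 drops to a single bond, and C1-C8, triple in the alkyne, is a double bond on the product side. One set of geometries, optimised at B3LYP-D3(BJ)/def2-SVP, serves both levels; the comparison is of electronic energies in the gas phase; reaction energies are differences between the separate, relaxed molecules of the two sides. At B3LYP-D3(BJ)/def2-SVP this step's reaction energy is -44.4 kcal/mol; at ωB97M-V/def2-TZVP it is -41.1 kcal/mol: the reaction energy shifts by +3.3 kcal/mol. In this class, with 76 steps counted, shifts run from +0.3 kcal/mol to +3.5 kcal/mol in eight cases of ten, with a median of +2.2 kcal/mol; this step, one of those counted, lies inside that span. For a further step in this class, its reaction energy at B3LYP-D3(BJ)/def2-SVP plus 2.2 kcal/mol stands for the one at ωB97M-V/def2-TZVP, give or take 1.9 kcal/mol, as far as that span reaches from the median; that margin is on the change of level alone. Applied to this step, the rule turns -44.4 kcal/mol into -42.2 kcal/mol (plus 2.2 kcal/mol); the calculation at ωB97M-V/def2-TZVP has -41.1 kcal/mol; the difference, 1.1 kcal/mol, is inside the margin.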